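`CC[c:9]1[n:8][n:2](C)[c:3](=O)[o:1]1`

Notes to self on this ring. Start with the drawing: a five-membered ring of O1, C3, N2, N8 and C9. An ethyl group sits on C9, a methyl group sits on N2, and C3 carries an exocyclic oxygen besides its bond to O1. N8 carries no substituent and stands between C9 and N2. The step as drawn is `CC[c:9]1[n:8][n:2](C)[c:3](=O)[o:1]1>>CC[C:9]#[N+:8][N-:2]C.O=[C:3]=[O:1]`. The step drawn here, read from left to right, is a loss of carbon dioxide from a 1,3,4-oxadiazol-2(3H)-one to a nitrile imine. So C9-O1 and N2-C3 break, and C3 leaves with both its oxygens as `O=C=O`. The chain of C9, N8 and N2 stays behind as `CCC#[N+][N-]C`.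

What should that cost? The forecaster pictured one synchronous transition state with both ring bonds breaking. It reasoned that a ring of this kind would need strong heating to come apart. The forecaster argued that carbon dioxide would offset part of the cost of making the dipole. It expected the fragments to end up uphill of the ring.

Now the height of the climb. Unless something else is named, an energy here is an electronic energy at ωB97M-V/def2-TZVP on geometries from B3LYP-D3(BJ)/def2-SVP in the gas phase, and a barrier is counted from the reactant at its lowest located minimum. The calculation finds a barrier of 59.7 kcal/mol in electronic energy above the reactant at its lowest located minimum at ωB97M-V/def2-TZVP//B3LYP-D3(BJ)/def2-SVP in the gas phase for the saddle point. The blind forecast of 42.0 kcal/mol for the barrier in electronic energy above the reactant at its lowest located minimum at ωB97M-V/def2-TZVP//B3LYP-D3(BJ)/def2-SVP in the gas phase lies 17.7 kcal/mol under the calculated value.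

From that bare figure, walk through the kinds of energy. Zero-point energy comes in first, giving a barrier of 56.4 kcal/mol in electronic energy with zero-point energy above the reactant at its lowest located minimum at ωB97M-V/def2-TZVP//B3LYP-D3(BJ)/def2-SVP in the gas phase. Enthalpy is next, with a barrier of 57.1 kcal/mol in enthalpy above the reactant at its lowest located minimum at ωB97M-V/def2-TZVP//B3LYP-D3(BJ)/def2-SVP in the gas phase. Free energy then gives a barrier of 54.9 kcal/mol in free energy (harmonic, 1 atm) above the reactant at its lowest located minimum at ωB97M-V/def2-TZVP//B3LYP-D3(BJ)/def2-SVP in the gas phase. Switching the standard state gives a barrier of 54.9 kcal/mol in free energy (harmonic, 1 M) above the reactant at its lowest located minimum at ωB97M-V/def2-TZVP//B3LYP-D3(BJ)/def2-SVP in the gas phase. The low-mode treatment after Grimme gives each vibration an entropy between that of a harmonic oscillator and that of a free rotor, closer to the rotor the softer the vibration, while zero-point energy and enthalpy stay harmonic. With that treatment the saddle point sits at a barrier of 55.4 kcal/mol in free energy (low modes after Grimme, 1 atm) above the reactant at its lowest located minimum at ωB97M-V/def2-TZVP//B3LYP-D3(BJ)/def2-SVP in the gas phase. The switch of standard state on this version gives a barrier of 55.4 kcal/mol in free energy (low modes after Grimme, 1 M) above the reactant at its lowest located minimum at ωB97M-V/def2-TZVP//B3LYP-D3(BJ)/def2-SVP in the gas phase.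

Now the same geometries under other methods. With the saddle point and the minima on both sides kept as optimised at B3LYP-D3(BJ)/def2-SVP, the barrier in electronic energy above the reactant at its lowest located minimum in the gas phase comes to 54.2 kcal/mol at B3LYP-D3(BJ)/def2-SVP, 60.1 kcal/mol at PBE0-D3(BJ)/def2-SVP, 57.3 kcal/mol at ωB97X-D/6-311+G(d,p) and 59.7 kcal/mol at ωB97M-V/def2-TZVP. As a shift, set against B3LYP-D3(BJ)/def2-SVP, PBE0-D3(BJ)/def2-SVP//B3LYP-D3(BJ)/def2-SVP raises the barrier, counted from the reactant at its lowest located minimum, by 5.9 kcal/mol, both in electronic energy in the gas phase. In the same terms, set against B3LYP-D3(BJ)/def2-SVP, ωB97X-D/6-311+G(d,p)//B3LYP-D3(BJ)/def2-SVP raises the barrier, counted from the reactant at its lowest located minimum, by 3.1 kcal/mol, both in electronic energy in the gas phase.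

Last, where the step leads. The step has a reaction energy in electronic energy between the minima at the two ends of the path at ωB97M-V/def2-TZVP//B3LYP-D3(BJ)/def2-SVP in the gas phase that comes to 49.3 kcal/mol. It also has a reaction energy in electronic energy between the minima at the two ends of the path at B3LYP-D3(BJ)/def2-SVP in the gas phase that comes to 43.2 kcal/mol. Full separation gives a reaction energy in electronic energy between the separate, relaxed molecules of the two sides at ωB97M-V/def2-TZVP//B3LYP-D3(BJ)/def2-SVP in the gas phase that comes to 53.8 kcal/mol. The blind forecast of 21.0 kcal/mol for the reaction energy in electronic energy between the separate, relaxed molecules of the two sides at ωB97M-V/def2-TZVP//B3LYP-D3(BJ)/def2-SVP in the gas phase lies 32.8 kcal/mol under the calculated value.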